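How high is the barrier of this step, when one saddle point can be quoted as so many different numbers?

Let us begin with the structures: `C/[C:8]([N:3]=[N+:7]=[N-:2])=[N:5]\c1ccc([N+](=O)[O-])cc1>>C[c:8]1[n:3][n:7][n:2][n:5]1-c1ccc([N+](=O)[O-])cc1`. On the left, C8 carries a methyl group and the azide chain N3, N7, N2, bound through N3. C8 also has a double bond to N5, and N5 carries the para-nitrophenyl group. The product on the right holds a five-membered ring of one carbon and four nitrogens. The methyl group stays on C8 and the aryl group on N5. The new bond is N5-N2, which closes the ring. The step drawn here, read from left to right, is an azide-tetrazole ring closure.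

The forecaster reasoned that the lone pair on N5 would attack N2. The forecaster reasoned that the closure would only redistribute the pi electrons. The methyl group on C8 was thought to help the electron flow slightly. The forecaster thought the para-nitrophenyl group would pull density from N5 and raise the barrier a little. The forecaster argued that the same group would stabilise the open azide and trim the energy released. Forming the tetrazole ring should still give a large driving force. The forecaster guessed one value for the barrier and one for the reaction energy.

To quote a number at all, we need a convention: energies are given in electronic energy at ωB97M-V/def2-TZVP//B3LYP-D3(BJ)/def2-SVP in the gas phase, unless something else is named, and a barrier is counted from the minimum at the reactant end of the path. The calculation finds a barrier in electronic energy above the minimum at the reactant end of the path at ωB97M-V/def2-TZVP//B3LYP-D3(BJ)/def2-SVP in the gas phase that comes to 15.8 kcal/mol. The blind forecast of 17.0 kcal/mol for the barrier in electronic energy above the minimum at the reactant end of the path at ωB97M-V/def2-TZVP//B3LYP-D3(BJ)/def2-SVP in the gas phase came out 1.2 kcal/mol too high, which counts as a hit.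

Now take the kinds of energy in turn. Zero-point energy enters with a barrier in electronic energy with zero-point energy above the minimum at the reactant end of the path at ωB97M-V/def2-TZVP//B3LYP-D3(BJ)/def2-SVP in the gas phase that comes to 15.3 kcal/mol. Enthalpy comes next, as a barrier in enthalpy above the minimum at the reactant end of the path at ωB97M-V/def2-TZVP//B3LYP-D3(BJ)/def2-SVP in the gas phase that comes to 14.8 kcal/mol. Free energy comes after it, as a barrier in free energy (harmonic, 1 atm) above the minimum at the reactant end of the path at ωB97M-V/def2-TZVP//B3LYP-D3(BJ)/def2-SVP in the gas phase that comes to 16.2 kcal/mol.

The treatment of low modes after Grimme places each vibration's entropy between that of a harmonic oscillator and that of a free rotor, closer to the rotor the softer the vibration, and it leaves zero-point energy and enthalpy harmonic. That treatment leads to a barrier in free energy (low modes after Grimme, 1 atm) above the minimum at the reactant end of the path at ωB97M-V/def2-TZVP//B3LYP-D3(BJ)/def2-SVP in the gas phase that comes to 15.9 kcal/mol. For the standard state, the harmonic treatment shows a barrier in free energy (harmonic, 1 M) above the minimum at the reactant end of the path at ωB97M-V/def2-TZVP//B3LYP-D3(BJ)/def2-SVP in the gas phase that comes to 16.2 kcal/mol. The Grimme treatment shows a barrier in free energy (low modes after Grimme, 1 M) above the minimum at the reactant end of the path at ωB97M-V/def2-TZVP//B3LYP-D3(BJ)/def2-SVP in the gas phase that comes to 15.9 kcal/mol.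

Next, keep the geometries and change only the method. With the saddle point and the minima on both sides kept as optimised at B3LYP-D3(BJ)/def2-SVP, the barrier in electronic energy above the minimum at the reactant end of the path in the gas phase comes to 15.2 kcal/mol at B3LYP-D3(BJ)/def2-SVP, 13.8 kcal/mol at B3LYP/6-31G(d), 13.1 kcal/mol at B3LYP-D3(BJ)/6-31G(d), 16.8 kcal/mol at ωB97X-D/def2-SVP and 15.8 kcal/mol at ωB97M-V/def2-TZVP. Each of these can also be read as a shift. In one comparison, set against B3LYP-D3(BJ)/def2-SVP, B3LYP/6-31G(d)//B3LYP-D3(BJ)/def2-SVP lowers the barrier, counted from the minimum at the reactant end of the path, by 1.3 kcal/mol, both in electronic energy in the gas phase. In a second, set against B3LYP-D3(BJ)/def2-SVP, B3LYP-D3(BJ)/6-31G(d)//B3LYP-D3(BJ)/def2-SVP lowers the barrier, counted from the minimum at the reactant end of the path, by 2.1 kcal/mol, both in electronic energy in the gas phase. In a third, set against B3LYP-D3(BJ)/def2-SVP, ωB97X-D/def2-SVP//B3LYP-D3(BJ)/def2-SVP raises the barrier, counted from the minimum at the reactant end of the path, by 1.6 kcal/mol, both in electronic energy in the gas phase.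

That leaves the place where the step leads. The ring closure has a reaction energy of -8.9 kcal/mol in electronic energy between the minima at the two ends of the path at B3LYP-D3(BJ)/def2-SVP in the gas phase. The step has a reaction energy of -15.2 kcal/mol in electronic energy between the minima at the two ends of the path at ωB97M-V/def2-TZVP//B3LYP-D3(BJ)/def2-SVP in the gas phase. The blind forecast of -20.0 kcal/mol for the reaction energy in electronic energy between the minima at the two ends of the path at ωB97M-V/def2-TZVP//B3LYP-D3(BJ)/def2-SVP in the gas phase came out 4.8 kcal/mol too low.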